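`CO[C@H:3]1[CH:5]=[C:9](Oc2ccccc2)[C:4]1=O`

Notes for later, one step only. As drawn, a methoxy group sits on C3 and a phenoxy group on C9, and C4 carries the carbonyl oxygen. C3 also carries one hydrogen, and C5 carries a hydrogen and nothing else beyond its ring bonds. So both ring neighbours of C4 bear an oxygen group: C3 the methoxy group, C9 the phenoxy group. C5 is the one ring atom with no oxygen on it.

The whole step as drawn is `CO[C@H:3]1[CH:5]=[C:9](Oc2ccccc2)[C:4]1=O>>CO/[CH:3]=[CH:5]/[C:9](Oc1ccccc1)=[C:4]=O`.

As drawn, from left to right, this step is an electrocyclic ring opening of a cyclobutenone to a vinylketene.

Walking round the reactant: the four-membered ring runs C3, C5, C9, C4 and closes through the bond between C4 and C3. The ring double bond is C9-C5. C3 is the saturated ring atom, and it is a stereocentre in the drawing. C4 stands between C3 and C9.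

Now the bonds. Four change, and one of them breaks: C4-C3 breaks, which opens the ring. Nothing new forms as drawn, because the other three are bonds already present that change order. C9-C5 drops to a single bond. C5-C3 rises to a double bond. C4-C9 rises to a double bond.

The product `CO/[CH:3]=[CH:5]/[C:9](=[C:4]=O)Oc1ccccc1` is the same set of atoms in an open chain. The methoxy group stays on C3, which is now an alkene carbon with a hydrogen, and the stereocentre is gone. C5 still has its hydrogen and links the new alkene to C9. The phenoxy group stays on C9, which now sits at the inner end of the ketene unit. C4 ends with two neighbours, C9 and its oxygen, joined to each by a double bond.

The phenyl ring and the methyl group are spectators as drawn, and no hydrogen moves. One molecule goes in and one comes out. Read from the methoxy oxygen, the product chain runs C3, C5, C9, C4, then the ketene oxygen.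

Energies are electronic, at B3LYP-D3(BJ)/def2-SVP in the gas phase, counted from the minimum at the reactant end of the path; how far a bond has come means the share made of its change in Wiberg bond order between the path's two ends. The barrier comes to 22.6 kcal/mol, the reaction energy to +3.3 kcal/mol. At the saddle point C4-C3 measures 2.15 Å (bond order 0.38). 60%: so far the breaking bond has come at the saddle point; over 632 steps of the class, computed alike, the median is 59%, and the middle eight tenths run from 56% to 63%: this step lies inside that span. Cut in two at their median reaction energy, -1.5 kcal/mol, these steps part so: the half with the lower reaction energies has its saddle points at a median of 58%, the other half at 60%: in this class the bonds have come less far at the saddle points of the steps with the lower reaction energies; this step is of the half with the higher reaction energies. Beside two other classes computed alike, from the most downhill on, each with its median reaction energy and the median of how far the bonds have come at its saddle points: 78 steps of the kind a Diels-Alder reaction with an alkyne as the dienophile: -54.9 kcal/mol, 29%; 68 steps of the kind a [2+2] cycloaddition of two ketenes to a cyclobutane-1,3-dione: -27.8 kcal/mol, 39%; this step's own class, 632 steps: -1.5 kcal/mol, 59%. A next step of this step's class has 4 points to allow for around the class's median: eight of ten or more of its steps keep within that; less far the lower that next step's reaction energy.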